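In `C[C:9](C)=[O+:8][O-:3].CC(C)C[SH:7]>>CC(C)C[S:7][C:9](C)(C)[O:8][OH:3]`, C9-S7 and O3-H7 have to be made and S7-H7 has to be broken. As drawn, from left to right, this step is an addition of the S-H bond of a single thiol molecule across a carbonyl oxide, computed in the gas phase. Two molecules stand on the left. The carbonyl oxide is a chain of three heavy atoms, C9, O8 and O3, with two methyl groups on C9. C9 and O8 are joined by a double bond, O8 carries the formal positive charge, and O3, at the end of the chain, carries the formal negative charge. In the thiol, S7 holds H7 and a methylene carbon, and that methylene carbon is joined to a carbon bearing two methyl groups. One molecule stands on the right. H7 passes from S7 to O3, and C9-O8 drops to a single bond. C9 now has four single bonds, to its two methyl groups, to O8 and to S7. S7 has become a thioether sulfur, with C9 on one side and the methylene carbon on the other. O8 links C9 to O3, and O3 ends the chain as the hydroxyl end of a hydroperoxide group. Neither oxygen carries a formal charge in the product as drawn. A reaction energy is the difference between the separate, relaxed molecules of the two sides; all energies are electronic energies in the gas phase; both levels are run on one set of geometries, from B3LYP-D3(BJ)/def2-SVP. This step's reaction energy reads -43.7 kcal/mol at M06-2X/def2-TZVP and -42.6 kcal/mol at ωB97M-V/def2-TZVP; the shift is +1.1 kcal/mol. In this class, with 92 steps counted, the median shift is +0.9 kcal/mol and eight of ten fall between +0.7 kcal/mol and +1.2 kcal/mol; this step, not one of those counted, lies inside that span. For a further step in this class, add 0.9 kcal/mol to the value at M06-2X/def2-TZVP, and the result estimates that step's reaction energy at ωB97M-V/def2-TZVP; 0.3 kcal/mol is the margin, that span's farthest reach from its median; that margin is on the change of level alone. Applied to this step, the rule turns -43.7 kcal/mol into -42.8 kcal/mol (plus 0.9 kcal/mol), where ωB97M-V/def2-TZVP gives -42.6 kcal/mol; the two values lie 0.2 kcal/mol apart, inside the margin; the rule aside, 1.1 kcal/mol separates the value at M06-2X/def2-TZVP from the value at ωB97M-V/def2-TZVP.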